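In `O=[C:9]=[C:5](F)F.CC[C:7]#[C:8]C(F)(F)F>>CC[C:7]1=[C:8](C(F)(F)F)[C:5](F)(F)[C:9]1=O`, the ethyl member of this series, the two bonds to be made are C5-C8 and C9-C7. None of the bonds of the reactants is lost: C5-C9 drops to a single bond, and C7-C8 drops to a double bond. Atom C5 belongs to the reactant `O=[C:9]=[C:5](F)F`, the same molecule in all four members, where it carries two fluorines and stands doubly bonded to the carbonyl carbon C9. Atoms C7 and C8 are the two ends of the triple bond in the other reactant, `CC[C:7]#[C:8]C(F)(F)F`, and C8 carries the trifluoromethyl group in every member. The product `CC[C:7]1=[C:8](C(F)(F)F)[C:5](F)(F)[C:9]1=O` holds a four-membered ring with a carbonyl group, a difluorinated carbon and a carbon-carbon double bond in it. Read round the ring, C9 is joined to C5, C5 to C8, C8 to C7 and C7 back to C9.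

What differs from member to member? The one place that varies is the group on C7, the carbon that ends up joined to the carbonyl carbon C9. The ethyl member starts from `CCC#CC(F)(F)F`, the cyclobutyl member from `FC(F)(F)C#CC1CCC1`, the difluoromethyl member from `FC(F)C#CC(F)(F)F` and the cyanomethyl member from `N#CCC#CC(F)(F)F`. In all four, the varied group stands directly on a reacting atom and is attached through a carbon. The ethyl and cyclobutyl groups hold carbon and hydrogen alone. The cyclobutyl group brings a four-membered ring of its own. The difluoromethyl and cyanomethyl groups form the other pair: the attached carbon bears two fluorines in the one and a cyano group in the other. The attached carbon is a methylene in the ethyl and cyanomethyl groups. Three questions are now open. How high is each barrier, which other quantity changes along with it, and how far has each new bond come at the transition state?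

How high is the climb? Unless something else is named, an energy here is an electronic energy at ωB97M-V/def2-TZVP on geometries from B3LYP-D3(BJ)/def2-SVP in the gas phase and a barrier is counted from the complex of the two partners. In rising order of the barrier in electronic energy above the complex of the two partners at ωB97M-V/def2-TZVP//B3LYP-D3(BJ)/def2-SVP in the gas phase: the cyclobutyl member, 14.0 kcal/mol, and the ethyl member, 14.1 kcal/mol, about the same; the cyanomethyl member, 15.6 kcal/mol, and the difluoromethyl member, 16.2 kcal/mol, about the same. The series covers a range of 2.2 kcal/mol between the lowest and the highest value of the barrier in electronic energy above the complex of the two partners at ωB97M-V/def2-TZVP//B3LYP-D3(BJ)/def2-SVP in the gas phase in the series.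

All four products hold the same four-membered ring, and the end of the path is the next place to look. Does the reaction energy go along with the barrier? In rising order of the reaction energy in electronic energy between the minima at the two ends of the path at ωB97M-V/def2-TZVP//B3LYP-D3(BJ)/def2-SVP in the gas phase: the cyclobutyl member, -70.3 kcal/mol, and the cyanomethyl member, -70.1 kcal/mol, and the difluoromethyl member, -69.5 kcal/mol, and the ethyl member, -69.4 kcal/mol, about the same.

Where does the saddle point stand on the path? The bond orders are of Wiberg's kind, in the IAO basis, at B3LYP-D3(BJ)/def2-SVP. With that measure, the transition state is early in all four members. The drawing alone leaves open how the two new bonds share the change. Which of them has come further? C9-C7 is further along than C5-C8 at the transition state of the ethyl member. There, C5-C8 has made 10% of its change in bond order at the transition state of the ethyl member, and C9-C7 has made 36% of its change in bond order. Turning to the cyclobutyl group, C5-C8 has made 11% of its change in bond order at the transition state of the cyclobutyl member, and C9-C7 has made 38% of its change in bond order. For the remaining pair of groups, C9-C7 has made 33% of its change in bond order at the transition state of the difluoromethyl member, and C9-C7 has made 34% of its change in bond order at the transition state of the cyanomethyl member. In the same two members, C5-C8 has made 10% of its change in bond order at the transition state of the difluoromethyl member, and C5-C8 has made 10% of its change in bond order at the transition state of the cyanomethyl member.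

How long are the new bonds at the transition state? Take C5-C8, the bond between the difluorinated carbon and the carbon that bears the trifluoromethyl group. In rising order of the length of C5-C8 at the transition state: the cyclobutyl member, 2.69 Å, and the ethyl member, 2.70 Å, about the same; the cyanomethyl member, 2.76 Å; the difluoromethyl member, 2.82 Å. Does this distance go along with the barrier? Among the four members, in every pair that differs in both, the lower barrier in electronic energy above the complex of the two partners at ωB97M-V/def2-TZVP//B3LYP-D3(BJ)/def2-SVP in the gas phase goes with the shorter C5-C8 distance at the transition state.

The other new bond joins the carbonyl carbon C9 to C7, the carbon that bears the varied group. The optimised structures have a C9-C7 distance of 1.93 Å at the transition state of the ethyl member and a C9-C7 distance of 1.90 Å at the transition state of the cyclobutyl member. The remaining two have a C9-C7 distance of 1.97 Å at the transition state of the difluoromethyl member and a C9-C7 distance of 1.96 Å at the transition state of the cyanomethyl member. Does this distance go along with the barrier as well? Among the four members, in every pair that differs in both, the lower barrier in electronic energy above the complex of the two partners at ωB97M-V/def2-TZVP//B3LYP-D3(BJ)/def2-SVP in the gas phase goes with the shorter C9-C7 distance at the transition state; in one further pair the barrier differs though that distance does not.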